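What happens to the atoms in `C[B:5](C)[CH2:4][C:8](C)=[O:7]>>C[B:5](C)[O:7][C:8](C)=[CH2:4]`, and how high is the barrier to it?

Let us start with the bonds: B5-O7 has to be made and B5-C4 has to be broken. The step drawn here, read from left to right, is a 1,3-shift of boron from carbon to oxygen in an alpha-boryl ketone.

Take the left-hand molecule atom by atom. It is an open chain with no ring, and it carries no formal charge. Boron B5 bears three carbon substituents: two methyl groups and the methylene carbon C4. C4 bears two hydrogens besides its bonds to B5 and C8. C8 is the carbonyl carbon: it is bonded to C4, to a methyl group, and by a double bond to O7. O7 is a terminal oxygen with C8 as its only neighbour. So the four reacting atoms form the chain B5, C4, C8, O7, and the two atoms of the new bond, B5 and O7, stand at its two ends.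

Four bonds change along that chain. B5-O7 forms. B5-C4 breaks. C4-C8 rises to a double bond, and C8-O7 drops to a single bond. The two methyl groups on B5, the methyl group on C8 and the two hydrogens on C4 keep their bonds on both sides of the arrow.

The product is again a single molecule, an isomer of the reactant. New in it are the boron-oxygen bond and the carbon-carbon double bond: B5 now bears O7 in place of C4, O7 links B5 to C8, and C4 is a methylene end.

Electronic energies in the gas phase, barriers from the reactant at its lowest located minimum; both levels on geometries from B3LYP-D3(BJ)/def2-SVP. From B3LYP/def2-SVP to B3LYP-D3(BJ)/def2-SVP this step's barrier goes from 9.4 kcal/mol to 9.7 kcal/mol: by +0.3 kcal/mol. Eight of ten of the 50 steps of its class computed alike show a move between 0.0 kcal/mol and +1.4 kcal/mol, with a median of +0.7 kcal/mol: this step lies inside that span. A next step of this class computed alike: its barrier at B3LYP/def2-SVP plus the class's median, give or take 0.7 kcal/mol, is what to expect at B3LYP-D3(BJ)/def2-SVP: it held in eight of ten or more of these steps. For this step the sum is 10.1 kcal/mol and the barrier at B3LYP-D3(BJ)/def2-SVP 9.7 kcal/mol: 0.4 kcal/mol apart, within the allowance; with nothing added the two barriers lie 0.3 kcal/mol apart; this step is one of the 50 steps counted.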